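Notes to self: one step, one forecast, then the calculation. The forecaster reasoned from the drawn structures and the bonds that change, with no calculated number in sight.

The step as drawn: `C/[N:8]=[CH:6]/[C:9](C(F)(F)F)=[C:3](/C)[CH3:1]>>C[NH:8]/[CH:6]=[C:9](/C(F)(F)F)[C:3](C)=[CH2:1]`

The step drawn here, read from left to right, is a [1,5] sigmatropic shift of hydrogen from a methyl group, cis to the imine carbon and facing the lone pair of nitrogen, to the nitrogen of a 1-azadiene, giving a dienamine.

Reading the labels on the left: H1 is bonded to C1, a methyl carbon on C3. C3 also bears a second methyl group and is double-bonded to C9. C9 carries the trifluoromethyl group and is joined to C6, and C6 is double-bonded to N8, which bears a methyl group. On the right, N8 carries the former H1 and C1 is a terminal methylene carbon. H1-C1 breaks and H1-N8 forms. C1-C3 rises to a double bond, and so does C9-C6. C3-C9 drops to a single bond, and so does C6-N8.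

The forecaster pictured a concerted passage through a cyclic transition state. It reasoned that the barrier should come from the strong carbon-hydrogen bond, which would have to be substantially broken before the new bond to nitrogen was well formed. A further cost should come from bringing the extended chain into a compact shape. The forecaster argued that nitrogen should lower the barrier because its lone pair and basicity would help receive the hydrogen. The forecaster mistakenly thought the trifluoromethyl group on C9 would make N8 a somewhat better acceptor of the hydrogen, when this electron-withdrawing group in fact makes N8 less basic. The forecaster guessed that H1-C1 would be stretched at the transition state and that H1-N8 would already be the shorter of the two. The forecaster judged the step to be roughly thermoneutral, so it concluded that the transition state would be central on the path.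

Now the calculation. The saddle point on this path has a single imaginary frequency of 1764i cm-1. Splitting up that motion, H1-C1 makes up 48% of the stretching of the two forming and breaking bonds in the imaginary mode. On the other side, H1-N8 makes up 52% of the stretching of the two forming and breaking bonds in the imaginary mode.

How far has H1 travelled at that point? Start with the bond that breaks: the optimised structures have an H1-C1 distance of 1.10 Å at the reactant end of the path, and then an H1-C1 distance of 1.38 Å at the transition state. The forecast of 1.40 Å for H1-C1 is 0.02 Å longer than the calculated value and counts as a hit.

The bond that forms settles at an H1-N8 distance of 1.02 Å at the product end of the path, and the saddle point has an H1-N8 distance of 1.33 Å at the transition state. The forecast of 1.30 Å for H1-N8 is 0.03 Å shorter than the calculated value and counts as a hit.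

Next, the electronic side of the same picture, with one convention to fix: by bond order is meant the Wiberg bond order in the IAO basis, by charge the IAO charge, at B3LYP-D3(BJ)/def2-SVP. The two bonds to H1 stand at H1-C1 with a bond order of 0.45 at the transition state and H1-N8 with a bond order of 0.43. What about the chain between C1 and N8? Two of its bonds show C1-C3 with a bond order of 1.34 and C9-C6 with a bond order of 1.29. The remaining two show C3-C9 with a bond order of 1.39 and C6-N8 with a bond order of 1.58.

Charges go in pairs, reactant beside saddle point. The migrating atom has H1 with a charge of 0.16 e at the reactant end of the path and H1 with a charge of 0.22 e at the transition state. The carbon it leaves has C1 with a charge of -0.39 e at the reactant end of the path and C1 with a charge of -0.46 e at the transition state. The nitrogen it reaches has N8 with a charge of -0.28 e at the reactant end of the path and N8 with a charge of -0.26 e at the transition state.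

Progress in bond order, bond by bond: H1-C1 has covered 53% of the way to its product bond order, and H1-N8 has covered 49% of the way to its product bond order. On average the two forming and breaking bonds stand at 51% of their change in bond order, with a synchronicity of 0.96 at the transition state. As for position along the path, the blind forecast that the transition state would be central holds: this is a central transition state. H1-C1 and H1-N8 are about equally far along at the transition state, and along the path the bonds change in one stage.

That leaves the energies. Barriers are counted from the minimum at the reactant end of the path; unless something else is named they are given in enthalpy, in the gas phase, at ωB97M-V/def2-TZVP//B3LYP-D3(BJ)/def2-SVP. Between the two ends, the calculation gives a -0.8 kcal/mol reaction energy in enthalpy between the minima at the two ends of the path at ωB97M-V/def2-TZVP//B3LYP-D3(BJ)/def2-SVP in the gas phase. Over the saddle point the path has a barrier in enthalpy above the minimum at the reactant end of the path at ωB97M-V/def2-TZVP//B3LYP-D3(BJ)/def2-SVP in the gas phase that comes to 22.2 kcal/mol. The blind forecast of 33.0 kcal/mol for the barrier in enthalpy above the minimum at the reactant end of the path at ωB97M-V/def2-TZVP//B3LYP-D3(BJ)/def2-SVP in the gas phase lies 10.8 kcal/mol over the calculated value.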